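In the reaction `C/[N:6]=[CH:8]/[CH:2]=[C:4](/c1cccnc1)[O:7][C:3](C)=O>>C[N:6](/[CH:8]=[CH:2]\[C:4](c1cccnc1)=[O:7])[C:3](C)=O`, the left side carries an acetyl group on O7 and a methyl group on N6. The step drawn here, read from left to right, is a 1,5-shift of an acyl group from oxygen to nitrogen.

The reactant is an enol acetate and an imine in one molecule. O7 is bonded to C4, an alkene carbon that also bears a pyridine ring, attached through the ring carbon meta to the ring nitrogen. C4 has a double bond to C2, and C2 is joined by a single bond to C8. C2 and C8 each carry one hydrogen. C8 has a double bond to the imine nitrogen N6. The chain O7, C4, C2, C8, N6 counts five atoms. C3 is the carbonyl carbon of the acetyl group, bonded to a methyl group, to its carbonyl oxygen and to O7.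

The product is an amide and a ketone in one molecule. N6 is the amide nitrogen, and its three partners are the methyl group, C3 and C8. C4 is the ketone carbon, with O7 as its carbonyl oxygen and with the pyridine ring and C2 as its two carbon partners. The alkene of the product lies between C8 and C2. The new bond is N6-C3, and O7-C3 is lost. C8-C2 rises to a double bond, and C4-O7 rises to a double bond. N6-C8 drops to a single bond, and C2-C4 drops to a single bond.

One set of geometries, optimised at B3LYP-D3(BJ)/def2-SVP, serves both levels; by reaction energy is meant the difference between the reactant and the product, each at its lowest located minimum; all energies are electronic energies in the gas phase. From B3LYP/def2-SVP to B3LYP-D3(BJ)/def2-SVP this step's reaction energy goes from -11.3 kcal/mol to -12.6 kcal/mol, a shift of -1.3 kcal/mol. For this class (156 counted steps), the same change of level shifts the reaction energy by -2.9 kcal/mol in the median, by -5.6 kcal/mol to -1.0 kcal/mol in eight of ten; among those counted, this step lies inside that span. On a further step of the class, the reaction energy at B3LYP-D3(BJ)/def2-SVP is estimated as the one at B3LYP/def2-SVP less 2.9 kcal/mol, allowing 2.7 kcal/mol (how far the span above reaches from its median); that margin is on the change of level alone. On this step: -11.3 kcal/mol less 2.9 kcal/mol gives -14.2 kcal/mol; at B3LYP-D3(BJ)/def2-SVP the calculation gives -12.6 kcal/mol, 1.6 kcal/mol away, inside the margin.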